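Which groups sit on the reacting atoms of `N#C[C@H:2]1[C:3](=O)[CH:4]=[C:1]1C=O>>N#C/[CH:2]=[C:1](\C=O)[CH:4]=[C:3]=O`? The reactant, `N#C[C@H:2]1[C:3](=O)[CH:4]=[C:1]1C=O`, is a four-membered ring of C1, C2, C3 and C4. C2 bears a cyano group and one hydrogen. C3 is the ketone carbon, with its oxygen. C4 bears one hydrogen, C1 bears a formyl group, and the two are joined by the ring's double bond.

The step drawn here, read from left to right, is an electrocyclic ring opening of a cyclobutenone to a vinylketene.

Which bonds change between these atoms? C3-C2 breaks. C1-C2 rises to a double bond, C4-C1 drops to a single bond, and C3-C4 rises to a double bond.

What is new in the product, `N#C/[CH:2]=[C:1](\C=O)[CH:4]=[C:3]=O`? It is an open chain: C3 now bears only C4 and its oxygen, as the central carbon of a ketene, and C2 is an alkene carbon bearing the cyano group and one hydrogen.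

The two barriers told here count from the reactant at its lowest located minimum; in this class one molecule passes through the saddle point; all at B3LYP-D3(BJ)/def2-SVP in the gas phase, the geometries and harmonic frequencies too.

The energy that vibrations keep at absolute zero, the zero-point energy, differs between starting point and saddle point: that difference is added to the electronic barrier.

For this step the calculation gives 17.5 kcal/mol in electronic energy and 15.9 kcal/mol with zero-point energy: its correction is -1.6 kcal/mol.

Four in five of 649 counted steps of the class show a correction from -1.9 kcal/mol to -1.5 kcal/mol, median -1.7 kcal/mol; this step's correction lies inside that range.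

The rule to carry over: electronic barrier less 1.7 kcal/mol gives the barrier with zero-point energy, within 0.2 kcal/mol for at least four in five counted steps.

17.5 kcal/mol less 1.7 kcal/mol leaves 15.8 kcal/mol; computed: 15.9 kcal/mol; the gap, 0.1 kcal/mol, lies inside the margin.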